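`N[C:9](O)=[O:3].C#[C:8][C:7](=O)O`

Take the bonds C9-C8, O3-C7, C7-C8 and C9-O3, and find them in this reaction: `N[C:9](O)=[O:3].C#[C:8][C:7](=O)O>>C#[C:8][C:9](N)(O)[O:3][C:7](=O)O`. In this step, as in every member of its class, a carbon-carbon bond forms, a carbon-oxygen bond forms, a carbon-carbon bond breaks and a carbon-oxygen double bond becomes a single bond; the members are steps that start from two molecules, all from a public data set and recomputed here. In the steps of one class the same bonds change and the same ones share an atom; the members have at most 10 non-hydrogen atoms.

What are you looking at? One molecule, `N[C:9](=[O:3])O`, is carbamic acid: its carbonyl carbon C9 carries an amino group, a hydroxyl group and the doubly bonded O3. The other, `C#[C:8][C:7](=O)O`, is propiolic acid: C8 is the inner carbon of a terminal alkyne, and it is joined to the carboxylic carbon C7, which bears a carbonyl oxygen and a hydroxyl group. Which atoms pair up? C9-C8 forms and O3-C7 forms. C7-C8 breaks, and C9-O3 drops to a single bond. You can follow the ethynyl group through this: it is bonded to C7 in the acid and to C9 in the product. At the saddle point C9, C8, C7 and O3 form a ring of four atoms. And what is new in the product? C9 is now a saturated carbon bearing the amino group, the hydroxyl group, the ethynyl group and O3. O3 bridges C9 and C7, and C7, with its carbonyl oxygen and hydroxyl group, is the carbon of a carbonic acid monoester.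

Geometries from B3LYP-D3(BJ)/def2-SVP; on them electronic energies in the gas phase, barriers from the separated molecules. At B3LYP/def2-SVP this step's barrier is 74.0 kcal/mol, at B3LYP-D3(BJ)/def2-SVP 68.0 kcal/mol: a move by -6.0 kcal/mol. The 73 steps of its class computed alike show -5.4 kcal/mol in the median for that change, eight of ten between -7.3 kcal/mol and -4.3 kcal/mol: this step lies inside that span. For a next step computed alike expect the barrier at B3LYP-D3(BJ)/def2-SVP within 1.9 kcal/mol of its barrier at B3LYP/def2-SVP plus the class's median: the sum lay that near in eight of ten or more of the steps counted. Taken as it is, this step's barrier at B3LYP/def2-SVP misses the one at B3LYP-D3(BJ)/def2-SVP by 6.0 kcal/mol; the sum with the median, 68.6 kcal/mol, is 0.6 kcal/mol off, within the allowance. This step is one of the 73 steps counted.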